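Student: People quote different barriers for one saddle point, so which number is the barrier?

Tutor: Take one step and read it before any energy comes in: `COC[C:9]#[N+:4][CH-:1][C:3](C(C)(C)C)=[O:8]>>COC[c:9]1[n:4][cH:1][c:3](C(C)(C)C)[o:8]1`. On the left, C9 carries a methoxymethyl group and is triply bonded to N4, which bears a formal positive charge. N4 is bonded to C1, a carbon with one hydrogen and a formal negative charge. Next to C1 stands C3, the carbonyl carbon, which holds a tert-butyl group and is doubly bonded to O8. On the right, those formal charges are gone and the molecule holds a five-membered ring. The new bond is C9-O8, joining the two ends of the chain. As drawn, from left to right, this step is a ring closure of a C-acyl nitrile ylide to an oxazole.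

Now the questions. How high does the saddle point lie above the reactant? What becomes of that figure when the same geometries go to other levels of theory? And what does a continuum solvent do to it?

A height needs a convention before it can be named: what follows is electronic energy at ωB97M-V/def2-TZVP on geometries from B3LYP-D3(BJ)/def2-SVP in the gas phase, with each barrier counted from the reactant at its lowest located minimum, wherever nothing else is named. For this step, the calculation finds a barrier of 1.4 kcal/mol at ωB97M-V/def2-TZVP//B3LYP-D3(BJ)/def2-SVP in the gas phase, in electronic energy, above the reactant at its lowest located minimum.

Next, keep the structures and change only the level. Side by side, on the geometries optimised at B3LYP-D3(BJ)/def2-SVP, the saddle point's and those of the minima on both sides, the barrier in electronic energy above the reactant at its lowest located minimum in the gas phase comes to 2.6 kcal/mol at B3LYP-D3(BJ)/def2-SVP, 2.1 kcal/mol at B3LYP-D3(BJ)/6-31G(d), 3.1 kcal/mol at M06-2X/6-311+G(d,p), 3.2 kcal/mol at M06-2X/def2-TZVP and 1.4 kcal/mol at ωB97M-V/def2-TZVP. Each of the following comparisons starts from the level of the geometries themselves. Take the first pair: from B3LYP-D3(BJ)/def2-SVP to B3LYP-D3(BJ)/6-31G(d)//B3LYP-D3(BJ)/def2-SVP the barrier, counted from the reactant at its lowest located minimum, moves by 0.5 kcal/mol: the two values count as about the same; both barriers are in electronic energy in the gas phase. Another pair runs this way: from B3LYP-D3(BJ)/def2-SVP to M06-2X/6-311+G(d,p)//B3LYP-D3(BJ)/def2-SVP the barrier, counted from the reactant at its lowest located minimum, moves by 0.5 kcal/mol: the two values count as about the same; both barriers are in electronic energy in the gas phase. Next in the row, from B3LYP-D3(BJ)/def2-SVP to M06-2X/def2-TZVP//B3LYP-D3(BJ)/def2-SVP the barrier, counted from the reactant at its lowest located minimum, moves by 0.6 kcal/mol: the two values count as about the same; both barriers are in electronic energy in the gas phase.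

Last comes the surrounding medium, in four continuum settings. In the first, the barrier, counted from the reactant at its lowest located minimum, rises by 1.1 kcal/mol on the way from the gas phase into a conductor-like polarizable continuum model of acetonitrile, at B3LYP-D3(BJ)/def2-SVP, in electronic energy. With the other model of that solvent, the barrier, counted from the reactant at its lowest located minimum, rises by 1.3 kcal/mol on the way from the gas phase into the SMD (solvation model based on density) continuum model of acetonitrile, at B3LYP-D3(BJ)/def2-SVP, in electronic energy. For the second solvent, the barrier, counted from the reactant at its lowest located minimum, moves by 0.6 kcal/mol on the way from the gas phase into a conductor-like polarizable continuum model of toluene, at B3LYP-D3(BJ)/def2-SVP, in electronic energy: the two values count as about the same. In its other model, the barrier, counted from the reactant at its lowest located minimum, moves by 0.9 kcal/mol on the way from the gas phase into the SMD (solvation model based on density) continuum model of toluene, at B3LYP-D3(BJ)/def2-SVP, in electronic energy: the two values count as about the same.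

And where does the step lead? The path ends in a -36.8 kcal/mol reaction energy at B3LYP-D3(BJ)/def2-SVP in the gas phase, in electronic energy, between the minima at the two ends of the path. The step has a -45.9 kcal/mol reaction energy at ωB97M-V/def2-TZVP//B3LYP-D3(BJ)/def2-SVP in the gas phase, in electronic energy, between the minima at the two ends of the path.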